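I start with the left partner, `O=C1CC[N+:5](=[CH2:3])[N-:6]1`. It holds a ring of five atoms. The ring is made of a carbonyl carbon, two methylene carbons and two nitrogens side by side. N5 carries the formal plus charge. It has a double bond out of the ring to C3, a methylene end. N6 carries the formal minus charge. It is bonded to N5 on one side and to the carbonyl carbon on the other. So the reacting ends of this partner are C3 and N6, with N5 between them.

Now the other partner, `C/[CH:7]=[CH:1]/[N+](=O)[O-]`. Its double bond runs between C7 and C1. C7 carries a methyl group. C1 carries the nitro group.

The drawn result is `C[C@@H:7]1[N:6]2C(=O)CC[N:5]2[CH2:3][C@H:1]1[N+](=O)[O-]`. I read the connections off it. C3 is now bonded to C1. N6 is now bonded to C7. So two bonds form, C3-C1 and N6-C7. C3-N5 drops to a single bond. C1-C7 drops to a single bond. The methyl group stays on C7 and the nitro group stays on C1. The product holds two five-membered rings that share one edge.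

The step drawn here, read from left to right, is a 1,3-dipolar cycloaddition of an azomethine imine to an alkene.

The transition state on this path is the exo one, with the nitro group as the reference. I have read all I can from the drawing. Now I need numbers. I fix my terms. Unless the sentence names something else, read every energy as electronic energy at B3LYP-D3(BJ)/def2-SVP in the gas phase and every barrier as measured from the complex of the two partners. By bond order is meant the Wiberg bond order in the IAO basis, by charge the IAO charge.

I follow the path from the reactant end, and I keep my eye on two pairs of atoms, C3 with C1 and N6 with C7. Once 1% of the stretch of the path in which the bonds change lies behind, the electronic energy at B3LYP-D3(BJ)/def2-SVP in the gas phase has come to 5.1 kcal/mol above the complex of the two partners; C3-C1 measures 2.88 Å (bond order 0.04), N6-C7 measures 2.60 Å (0.07).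

Where does the transition state lie? The transition state is reached at 49% of the stretch of the path in which the bonds change.

How high is the climb to it? The climb comes out as a 14.0 kcal/mol barrier at B3LYP-D3(BJ)/def2-SVP in the gas phase, in electronic energy, above the complex of the two partners, and beside it stands a 15.6 kcal/mol barrier at ωB97M-V/def2-TZVP//B3LYP-D3(BJ)/def2-SVP in the gas phase, in electronic energy, above the complex of the two partners.

How far have the bond changes come at the transition state? Judged by how far the bond changes have come at the transition state, 37% on average (under 40% early, over 60% late), the transition state is early; the per cent of the stretch says where it lies on the way, which is another measure. The path has a single stage.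

I look at C3 and C1 again, and at N6 and C7 again. Once 50% of the stretch of the path in which the bonds change lies behind, the electronic energy at B3LYP-D3(BJ)/def2-SVP in the gas phase has come to 13.9 kcal/mol above the complex of the two partners; C3-C1 measures 2.20 Å (bond order 0.37), N6-C7 measures 2.10 Å (0.40). The point at 50% of that stretch is not the path's end: its energy stands 42.8 kcal/mol above the minimum at the product end of the path. Across the step the calculation finds a -28.9 kcal/mol reaction energy at B3LYP-D3(BJ)/def2-SVP in the gas phase, in electronic energy, between the minima at the two ends of the path.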